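Notes to self on this rearrangement, starting from the drawing: `COC(OC)[C@H:1]([CH:3]=[CH2:2])[O:7][C:9](C)=[NH:8]>>COC(OC)/[CH:1]=[CH:3]\[CH2:2][NH:8][C:9](C)=[O:7]`. On the left, C1 carries three things besides its hydrogen: a carbon bearing two methoxy groups, the oxygen O7, and the vinyl carbon C3, whose double bond runs out to the methylene end C2. O7 leads on to C9, which bears a methyl group and is doubly bonded to N8, and N8 carries one hydrogen. So N8 and C2 are the two ends that can reach each other across the chain. On the right, C2 is a methylene between C3 and N8, C9 is a carbonyl carbon with O7 as its oxygen, and C1 still holds the carbon with the two methoxy groups.

As drawn, from left to right, this step is a [3,3]-sigmatropic rearrangement of an allylic imidate to an amide (the Overman type).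

Reading the change off the two sides: N8-C2 forms and O7-C1 breaks. C9-O7 rises to a double bond, and N8-C9 drops to a single bond. C1-C3 rises to a double bond, and C3-C2 drops to a single bond. At the saddle point the reacting atoms C1, O7, C9, N8, C2 and C3 form a ring of six atoms, a chair.

The saddle point and the minima on both sides were optimised at B3LYP-D3(BJ)/def2-SVP; B3LYP/def2-SVP and M06-2X/6-311+G(d,p) are single points on those structures. Open questions: what does each single-point level do to the barrier, how high is the barrier at each level, and what is the reaction energy at each?

To fix the convention, here the level is B3LYP-D3(BJ)/def2-SVP in the gas phase, energies are told in electronic energy and a barrier is measured from the reactant at its lowest located minimum, save where something else is named.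

Shifts come first. For the level with the same basis set, in electronic energy in the gas phase, the change from B3LYP-D3(BJ)/def2-SVP to B3LYP/def2-SVP//B3LYP-D3(BJ)/def2-SVP raises the barrier, counted from the reactant at its lowest located minimum, by 2.9 kcal/mol. For the level with the other functional and basis set, in electronic energy in the gas phase, the change from B3LYP-D3(BJ)/def2-SVP to M06-2X/6-311+G(d,p)//B3LYP-D3(BJ)/def2-SVP raises the barrier, counted from the reactant at its lowest located minimum, by 5.7 kcal/mol.

Now the barriers themselves: keeping the structures of the saddle point and of the minima on both sides as B3LYP-D3(BJ)/def2-SVP gave them, the barrier in electronic energy above the reactant at its lowest located minimum in the gas phase is 33.1 kcal/mol at B3LYP-D3(BJ)/def2-SVP, 36.0 kcal/mol at B3LYP/def2-SVP and 38.8 kcal/mol at M06-2X/6-311+G(d,p).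

Then the far end of the step, with the product set against the reactant. The geometry's own level gives a reaction energy that comes to -21.1 kcal/mol in electronic energy between the reactant and the product, each at its lowest located minimum at B3LYP-D3(BJ)/def2-SVP in the gas phase. Next comes a reaction energy that comes to -19.9 kcal/mol in electronic energy between the reactant and the product, each at its lowest located minimum at B3LYP/def2-SVP//B3LYP-D3(BJ)/def2-SVP in the gas phase. The remaining single point gives a reaction energy that comes to -18.9 kcal/mol in electronic energy between the reactant and the product, each at its lowest located minimum at M06-2X/6-311+G(d,p)//B3LYP-D3(BJ)/def2-SVP in the gas phase.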